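A: Here is the step as drawn: `C(N1C(N[C@H:5]([C@H:6]([O:9][C:1](=[O:2])C)[C@H]1CCc1ccccc1)Cc1ccccc1)=O)c1ccc2c(c1)[nH]nc2>>[O:9]=[C:1]([OH:2])C.c1c(cccc1)C[C:5]1=[CH:6][C@H](N(C(N1)=O)Cc1ccc2c(c1)[nH]nc2)CCc1ccccc1`. The drawing shows a loss of acetic acid from an acetate.

B: What was the forecaster's first thought on seeing those structures?

A: The forecaster pictured a cyclic array, with O2 reaching across to take H5 from C5.

B: Read the drawing for me. What has to change between the two sides?

A: O2-H5 forms, while O9-C6 and C5-H5 break. C1-O2 becomes a single bond, C1-O9 rises to a double bond, and C6-C5 becomes a double bond in the ring. C5 carries the benzyl group and the ring nitrogen. C6 carries the acetate oxygen O9.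

B: Which of those changes did the forecaster think would be the more advanced?

A: The forecaster reasoned that heterolysis of O9-C6 would be the more advanced. It expected an ion-pair-like transition state, with an acetate-like fragment and positive charge developing on C6.

B: How would that bear on the barrier?

A: The forecaster argued that a secondary ring carbon should carry that charge better than a primary centre. It thought this should bring the barrier below that of simple primary acetates. It judged that the nitrogen on C5 would withdraw inductively. It also expected that nitrogen to give some stabilization to the forming double bond, dulled by the urea carbonyl. The benzyl group should add substitution to the forming alkene.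

B: And the two breaking bonds at the saddle point?

A: The forecaster expected O9-C6 to be greatly stretched. It expected C5-H5 to be stretched to a moderate degree, with the proton short of full delivery to O2.

B: Now the calculation. What stands behind its numbers?

A: OrbMol v2 (a neural network potential) supplied both geometries and energies. The potential was built to copy ωB97M-V with def2-TZVPD. A small network taught on like steps at the potential's target DFT level adjusted the electronic energies and left the geometries unchanged. Gas-phase electronic energy is meant, counted from the reactant-side minimum.

B: How high is the climb?

A: The reactant faces a barrier of 44.8 kcal/mol. The blind forecast of 43.0 kcal/mol for the barrier lies 1.8 kcal/mol under the calculated value. The path started from a single starting conformer.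

B: And the energy of the step as a whole?

A: The products come out at a reaction energy of -3.9 kcal/mol, between the two end minima, where the products stay together as one complex.

B: What do the bond orders show?

A: Wiberg bond orders were computed with GFN2-xTB. The saddle point carries O9-C6 with a bond order of 0.28 at the transition state, C5-H5 with a bond order of 0.47 and O2-H5 with a bond order of 0.32. Around the acetate carbon and the ring it has C1-O2 with a bond order of 1.41, C1-O9 with a bond order of 1.48 and C6-C5 with a bond order of 1.33.

B: Give me the lengths, starting with the hydrogen on O2.

A: The saddle point has O2-H5 at 1.37 Å at the transition state, and the product has O2-H5 measuring 0.98 Å in the path's last minimum.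

B: O9-C6?

A: The reactant shows O9-C6 measuring 1.45 Å at the start of the path, and the saddle point shows O9-C6 measuring 2.04 Å at the saddle. The guess of 2.15 Å for O9-C6 is 0.11 Å longer than the calculated value.

B: And C5-H5?

A: The reactant has C5-H5 at 1.09 Å at the path's reactant end, and the saddle point has C5-H5 at 1.29 Å at the saddle. The guess of 1.30 Å for C5-H5 is 0.01 Å longer than the calculated value. Zero-point energy is left out of the electronic energies, while a hydrogen moves in this step.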